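Notes to self on `Br[C:2]#[N+:5][O-:1].COC(=O)[C:6]1=[CH:3]CCC1=O>>COC(=O)[C@@:6]12C(=O)CC[C@@H:3]1[O:1][N:5]=[C:2]2Br`. Reading the structures as drawn: `Br[C:2]#[N+:5][O-:1]` is a three-atom chain, with bromine on C2, a formal plus on N5 and a formal minus on O1. In `COC(=O)[C:6]1=[CH:3]CCC1=O` the double bond C6-C3 lies inside a five-membered carbon ring. C6 carries the methyl ester group and is also joined to the ring ketone carbon; C3 carries one hydrogen and is joined to a ring methylene.

Going to `COC(=O)[C@@:6]12C(=O)CC[C@@H:3]1[O:1][N:5]=[C:2]2Br`, C2-C6 forms and O1-C3 forms. C6-C3 drops to a single bond, and C2-N5 is drawn triple on the left and double on the right. In the product C6 has four carbon neighbours, among them the bromine-bearing C2, and C3 holds the oxygen. The new heterocycle shares C6-C3 with the carbocycle, so the product is a fused bicycle. At the saddle point the reacting atoms form a ring of five atoms, with a conjugated carbonyl group s-cis to the reacting C6-C3 double bond.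

The saddle point and the minima on both sides were optimised at B3LYP-D3(BJ)/def2-SVP; each of the other levels is a single point on those geometries. Open questions for later: how high is the barrier at the geometry's own level? What does each of the other three levels give for it? How much energy does ring closure release at each level? Which way does each shift against the geometry's own level go, and by how much?

Convention before any energy: barriers are counted from the separated molecules; unless something else is named they are given in electronic energy, in the gas phase, at B3LYP-D3(BJ)/def2-SVP.

Barriers, taking the levels by name: with the saddle point and the minima on both sides kept as optimised at B3LYP-D3(BJ)/def2-SVP, the barrier in electronic energy above the separated molecules in the gas phase comes to 2.2 kcal/mol at B3LYP-D3(BJ)/def2-SVP, 12.2 kcal/mol at B3LYP/def2-SVP, 6.2 kcal/mol at M06-2X/6-31G(d) and 3.0 kcal/mol at PBE0-D3(BJ)/def2-SVP.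

Reaction energies next. At the geometry's own level the calculation finds a -45.1 kcal/mol reaction energy in electronic energy between the separate, relaxed molecules of the two sides at B3LYP-D3(BJ)/def2-SVP in the gas phase. The same functional name minus its added term yields a -35.7 kcal/mol reaction energy in electronic energy between the separate, relaxed molecules of the two sides at B3LYP/def2-SVP//B3LYP-D3(BJ)/def2-SVP in the gas phase. The third level comes out with a -55.3 kcal/mol reaction energy in electronic energy between the separate, relaxed molecules of the two sides at M06-2X/6-31G(d)//B3LYP-D3(BJ)/def2-SVP in the gas phase. The fourth has a -51.0 kcal/mol reaction energy in electronic energy between the separate, relaxed molecules of the two sides at PBE0-D3(BJ)/def2-SVP//B3LYP-D3(BJ)/def2-SVP in the gas phase.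

Now the shifts, same order. Going from B3LYP-D3(BJ)/def2-SVP to B3LYP/def2-SVP//B3LYP-D3(BJ)/def2-SVP, in electronic energy in the gas phase, raises the barrier, counted from the separated molecules, by 10.0 kcal/mol. Going from B3LYP-D3(BJ)/def2-SVP to M06-2X/6-31G(d)//B3LYP-D3(BJ)/def2-SVP, in electronic energy in the gas phase, raises the barrier, counted from the separated molecules, by 4.0 kcal/mol. Going from B3LYP-D3(BJ)/def2-SVP to PBE0-D3(BJ)/def2-SVP//B3LYP-D3(BJ)/def2-SVP, in electronic energy in the gas phase, moves the barrier, counted from the separated molecules, by 0.8 kcal/mol, which counts as about the same.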